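`COC[C:3]1([C:9](=O)[N:4]=[N+:5]=[N-:2])CC1>>COC[C:3]1([N:4]=[C:9]=O)CC1.[N:5]#[N:2]`

`CC(C)C[C:3]1([C:9](=O)[N:4]=[N+:5]=[N-:2])CC1>>CC(C)C[C:3]1([N:4]=[C:9]=O)CC1.[N:5]#[N:2]`

Taken from left to right as drawn, each of the two reactions is a Curtius rearrangement.

The methoxymethyl member and the isobutyl member start from the same working end: a three-membered carbon ring whose ring atom C3 carries a carbonyl azide, the chain C9, N4, N5, N2. On the left-hand side of each stands one molecule, this acyl azide. On the right-hand side of each stand two molecules: an isocyanate, with N4 on C3 and then C9 with its oxygen, and a nitrogen molecule made of N5 and N2. Reading the drawings bond by bond, the right-hand side has a new bond, C3-N4, which the left-hand side lacks. Gone are C3-C9 and N4-N5. C9-N4, a single bond on the left, rises to a double bond on the right. N5-N2, drawn double on the left, is a triple bond on the right. The methoxymethyl member carries a methoxymethyl group where the isobutyl member carries an isobutyl group. On both sides of each reaction, that group is bonded directly to C3 through its methylene carbon, and C3 is itself an atom whose bonds change.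

Right-hand side less left-hand side, taken between the separate, relaxed molecules of the two sides: that is either member's reaction energy; lower means further towards the negative; at 1.0 kcal/mol or less apart, two reaction energies are too close to call; the reaction energies compared come from the single level B3LYP-D3(BJ)/def2-SVP, for the gas phase; the four numbers rest on the structures optimised at B3LYP-D3(BJ)/def2-SVP, on which the harmonic frequencies are computed at the same level; the conditions behind a free energy are an ideal gas at 1 atm for each molecule, and 298.15 K; both reactions split one molecule into two; the entropy gained with the new free motion enters only the free energy, with a minus sign.

The methoxymethyl member has a reaction energy of -41.7 kcal/mol in electronic energy, the isobutyl member one of -42.3 kcal/mol; the two differ by 0.6 kcal/mol: too close to call.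

The methoxymethyl member's reaction energy in free energy amounts to -54.0 kcal/mol, the isobutyl member's to -55.4 kcal/mol: a difference of 1.4 kcal/mol, and the isobutyl member lies lower.

The difference, the isobutyl member's reaction energy less the methoxymethyl member's, is what a formal exchange would cost or give: the isobutyl member's reaction forwards together with the methoxymethyl member's backwards.

The methoxymethyl member's reaction energy shifts by -12.3 kcal/mol between electronic energy and free energy; the isobutyl member's shifts by -13.1 kcal/mol; the difference between the two changes by 0.8 kcal/mol, from -0.6 kcal/mol to -1.4 kcal/mol.

For 297 counted pairs from 203 reactions of the class, this change of the kind of energy shifts a reaction energy by 12.7 kcal/mol and the difference within a pair by 0.4 kcal/mol, median sizes; in eight pairs out of ten the difference changes by at most 0.8 kcal/mol; 148 pairs can be ranked in electronic energy, and in free energy the ranking is unchanged in 126, reversed in none and lost, as too close, in 22; this pair is one of the pairs counted for the class.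

Looking ahead to the next pair of this class, the difference in electronic energy serves as the estimate in free energy, to within 0.8 kcal/mol eight times out of ten; the ranking is kept in 126 of 148 ranked pairs; single reaction energies are shifted at least twice as much, 12.7 kcal/mol against 0.4 kcal/mol in the median; the counts compare one setting with the other and give no verdict on the harmonic treatment.

In this pair the difference changes by 0.8 kcal/mol, within the rule's 0.8 kcal/mol; the call is too close in electronic energy; in free energy the lower reaction energy belongs to the isobutyl member.

How often such an estimate holds was counted on some computed cases of the class; for further cases it may hold less often.

On the same geometries the more reliable ωB97M-V/def2-TZVP gives electronic reaction energies of -51.2 kcal/mol for the methoxymethyl member and -51.2 kcal/mol for the isobutyl member.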